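`O=c1o[cH:7][cH:6][cH:9][cH:4]1.CS(=O)(=O)/[CH:1]=[CH:8]/C>>CS(=O)(=O)[C@H:1]1[C@@H:4]2C(=O)O[C@@H:7]([CH:6]=[CH:9]2)[C@@H:8]1C`

`O=c1o[cH:7][cH:6][cH:9][cH:4]1.C/[CH:1]=[CH:8]/C>>C[C@@H:1]1[C@H:4]2C(=O)O[C@H:7]([CH:6]=[CH:9]2)[C@H:8]1C`

Read from left to right, both reactions drawn here are of one class: each is a Diels-Alder reaction of a 2-pyrone with an alkene.

The methylsulfonyl member and the methyl member share one diene, the pyrone, a six-membered lactone ring of five carbons and one oxygen. Its ring oxygen is bonded to C7 and its carbonyl carbon to C4, and C9 and C6 link these two ends of the diene. Each partner is a trans alkene, with C1 doubly bonded to C8 and a methyl group on C8. In both reactions two bonds form, C4-C1 and C7-C8, and no bond breaks as drawn. C1-C8 drops to a single bond, C4-C9 drops to a single bond, C6-C7 drops to a single bond, and C9-C6 rises to a double bond. The one group that is changed stands on C1, an atom of a forming bond: the methylsulfonyl member carries a methylsulfonyl group there, bonded through sulfur, and the methyl member carries a methyl group. Each product is a bridged bicyclic lactone. Its bridgeheads, C4 and C7, are joined by the carbonyl carbon and ring oxygen, by C9-C6, and by C1-C8. The changed group stays on C1, next to the bridgehead C4.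

The numbers compared are electronic energies at B3LYP-D3(BJ)/def2-SVP; two barriers that lie 1.0 kcal/mol or less apart count as too close to call; the geometries come from the gas phase for both media; both members' barriers are counted from the separated molecules.

In the gas phase one finds a barrier of 11.5 kcal/mol for the methylsulfonyl member and of 17.9 kcal/mol for the methyl member; the gap is 6.4 kcal/mol, and the lower barrier is the methylsulfonyl member's.

In a conductor-like polarizable continuum model of toluene, the methylsulfonyl member has a barrier of 13.0 kcal/mol and the methyl member one of 18.0 kcal/mol; the methylsulfonyl member's is the lower by 5.0 kcal/mol.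

The methylsulfonyl member's barrier moves by +1.5 kcal/mol from the gas phase to the conductor-like model of toluene, the methyl member's by +0.1 kcal/mol; the gap between the two, counted as the methyl member's barrier less the methylsulfonyl member's, changes from +6.4 kcal/mol to +5.0 kcal/mol, by 1.4 kcal/mol.

Among 178 counted pairs that 125 reactions of the class form, the median size of a barrier's move is 0.3 kcal/mol, that of a gap's move 0.3 kcal/mol; 0.6 kcal/mol or less is the move of eight gaps in ten; the order that is called in the gas phase, in 128 pairs, stands in the conductor-like model of toluene in 120, is turned round in none and is too close to call in 8; this pair is one of those counted.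

Where a further pair of the class comes in, the estimate of the gap in the conductor-like model of toluene is the gap in the gas phase, to within 0.6 kcal/mol in eight cases of ten; the barriers themselves move no further in this class: 0.3 kcal/mol in the median against 0.3 kcal/mol; none of these numbers says how accurate the continuum model is.

For this pair the gap's move is 1.4 kcal/mol: beyond the 0.6 kcal/mol that covers eight cases of ten; the order of the two holds, with the methylsulfonyl member the lower in the gas phase as in the conductor-like model of toluene.

How often such an estimate holds was counted on some computed cases of the class; for further cases it may hold less often.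

With the geometries unchanged, a better level, ωB97M-V/def2-TZVP, gives gas-phase barriers of 18.8 kcal/mol for the methylsulfonyl member and 21.8 kcal/mol for the methyl member.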